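`FC(F)(F)[C:1]#[N+:9][O-:3].C[C:7](C)=[CH:2]Cl>>C[C:7]1(C)[O:3][N:9]=[C:1](C(F)(F)F)[C@H:2]1Cl`

`FC(F)(F)[C:1]#[N+:9][O-:3].C[C:7](C)=[CH:2]C=O>>C[C:7]1(C)[O:3][N:9]=[C:1](C(F)(F)F)[C@@H:2]1C=O`

Taken from left to right as drawn, the one reaction is a 1,3-dipolar cycloaddition of a nitrile oxide to an alkene and so is the other.

Common to both reactions is the left-hand partner, the nitrile oxide `[O-:3][N+:9]#[C:1]C(F)(F)F`, in which C1 carries a trifluoromethyl group and is triply bonded to N9, and N9, with its formal positive charge, is bonded to O3, with its formal negative charge. The second molecule on the left-hand side is in each case an alkene with a C2-C7 double bond, C7 carrying two methyl groups and C2 one hydrogen. On the right-hand side of each reaction stands a single molecule, a five-membered ring of C1, C2, C7, O3 and N9 with no formal charges. Two bonds form, C1-C2 and O3-C7, in both members. No atom leaves either molecule: C2-C7 drops to a single bond, and C1-N9, triple on the left-hand side, is a double bond on the right-hand side. The one group that is changed stands on C2: a chlorine atom in the chloro member, a formyl group in the formyl member. It sits directly on an atom whose bonds change, on the left-hand side at the alkene carbon joined to C7, and on the right-hand side at the ring carbon joined to C1 and C7.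

The reaction energies compared come from the single level B3LYP-D3(BJ)/def2-SVP, for the gas phase; lower means further towards the negative; at 1.0 kcal/mol or less apart, two reaction energies are too close to call; right-hand side less left-hand side, taken between the separate, relaxed molecules of the two sides: that is either member's reaction energy; neither kind of energy has structures of its own: structures and harmonic frequencies are those of B3LYP-D3(BJ)/def2-SVP; each free energy is that of ideal gases at 1 atm and 298.15 K; where two molecules become one, the free motion of two is traded for vibration in one, and the entropy so lost puts the reaction energy in free energy above the electronic one. The chloro member's reaction energy in electronic energy amounts to -48.8 kcal/mol, the formyl member's to -44.5 kcal/mol; the difference comes to 4.3 kcal/mol, and the lower value belongs to the chloro member. Taken in free energy, the reaction energy is -29.8 kcal/mol in the chloro member's case and -26.3 kcal/mol in the formyl member's, so that the chloro member lies 3.5 kcal/mol lower. On paper, the formyl member's reaction forwards and the chloro member's backwards add up to an exchange, whose energy is the formyl member's reaction energy less the chloro member's. From electronic energy to free energy, +19.0 kcal/mol is the shift of the chloro member's reaction energy and +18.2 kcal/mol that of the formyl member's: the difference goes from +4.3 kcal/mol to +3.5 kcal/mol, a change of 0.8 kcal/mol. Within the class (865 counted pairs from 961 reactions), a reaction energy shifts by 17.2 kcal/mol in the median, a difference by 0.5 kcal/mol (sizes only); eight in ten differences change by 1.0 kcal/mol at most; ranking is possible in electronic energy for 624 pairs: in free energy the ranking comes out the same in 553, opposite in none, too close to call in 71; this pair was itself counted. In the case of one more pair from this class, estimate the difference in free energy by the one in electronic energy; eight times out of ten the two lie within 1.0 kcal/mol; of the 624 ranked pairs the ranking survives in 553; the 0.5 kcal/mol of a difference compares with 17.2 kcal/mol for a reaction energy on its own: at least double; the 1.0 kcal/mol reflects how the differences scatter, not how accurate the harmonic treatment is. This pair's own difference changes by 0.8 kcal/mol between the two settings, within the rule's 1.0 kcal/mol; the ranking is the same both times: the chloro member lies lower in electronic energy and in free energy.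

How often such an estimate holds was counted on some computed cases of the class; for further cases it may hold less often.

On the same geometries the more reliable ωB97M-V/def2-TZVP gives electronic reaction energies of -55.8 kcal/mol for the chloro member and -54.1 kcal/mol for the formyl member. In free energy, by the same corrections as above, they become -36.8 kcal/mol for the chloro member and -35.9 kcal/mol for the formyl member, so there the two reaction energies are too close to rank.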